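`COc1cccc([C@@:7]2(C)[CH:4]=[CH:8][O:6]2)c1`

O6-C7 is the one bond that has to break; no bond forms between atoms that start apart. In the same step O6-C8 rises to a double bond, C4-C7 rises to a double bond and C8-C4 drops to a single bond. So the ring's double bond moves over by one position, and the oxygen ends up doubly bonded to a single carbon.

Now the molecule itself. The reactant is `COc1cccc([C@@]2(C)C=CO2)c1`, a four-membered ring of one oxygen and three carbons, with a benzene ring attached to it. With labels it reads `COc1cccc([C@@:7]2(C)[CH:4]=[CH:8][O:6]2)c1`. Going round the ring: O6 is bonded to C7, C7 to C4, C4 to C8, and C8 back to O6. C7 is the saturated ring carbon and the stereocentre of the reactant. It carries a methyl group and an aryl group. That aryl group is a benzene ring with a methoxy group meta to the point where C7 attaches. C4 and C8 are the two alkene carbons of the ring, each with one hydrogen.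

The product is `COc1cccc(/C(C)=C/C=O)c1`, labelled `COc1cccc(/[C:7](C)=[CH:4]/[CH:8]=[O:6])c1`: an open chain, an unsaturated aldehyde, and an isomer of the reactant. C8 keeps its hydrogen and is the aldehyde carbon, with O6 as the aldehyde oxygen. C4 keeps its hydrogen and is the middle carbon, joining C8 to C7. C7 keeps both its groups, methyl and aryl, and is now the other alkene carbon, no longer a stereocentre. As drawn, the aryl group and C8 lie on opposite sides of the alkene, which puts the methyl group on the same side as C8. The methoxy group stays in its place on the benzene ring.

This reaction's class has a card, which rests on 54 reactions of our own computing; each is, as drawn, a four-electron ring opening of a 2H-oxete, and has a path that joins its two ends; all of them are computed here along the path that forms the new stereogenic double bond in the (E) form, start from a 2H-oxete with two groups, one of them a methyl group, and have 10 to 16 non-hydrogen atoms in all. The level is ωB97M-V/def2-TZVP//B3LYP-D3(BJ)/def2-SVP in the gas phase, the energies are electronic, and a barrier counts from the minimum at the reactant end of the path. Eight of ten barriers of the card lie between 18.9 kcal/mol and 26.8 kcal/mol; the median is 24.9 kcal/mol. Tried on its own members, each left out in turn, the median of the others misses the calculated barrier by 2.8 kcal/mol on the mean; 56% of these estimates lie within two kcal/mol. Made without this reaction, the estimate is 24.9 kcal/mol. Calculated, the barrier is 24.2 kcal/mol. Among the card's barriers this one lies inside the span that holds eight of ten. The estimate missed by 0.7 kcal/mol, too high; that is smaller than the card's mean error of 2.8 kcal/mol. At the saddle point, O6-C7 measures 1.96 Å to 2.07 Å in eight of ten of the card's reactions, 1.98 Å by the card's estimate and 2.07 Å in the calculation. By how far its bonds have changed, this is a central transition state.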